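How do I work out, from the drawing alone, what happens in `COC(=O)[c:10]1[n:7][n:6][cH:3][n:4][n:5]1.CS[C:8]#[CH:2]>>COC(=O)[C@@:10]12[N:7]=[N:6][C@@H:3]([N:4]=[N:5]1)[CH:2]=[C:8]2SC`?

Let us go slowly and start with what the drawing gives you. The ring of `COC(=O)[c:10]1[n:7][n:6][cH:3][n:4][n:5]1` has six atoms, four of them nitrogen. In that ring, C10 carries the ester group and C3 carries a hydrogen. C10 sits between N5 and N7, and C3 sits between N4 and N6. In `[CH:2]#[C:8]SC`, C8 carries the methylthio group and C2 carries a hydrogen. Two bonds form, C10-C8 and C3-C2. As drawn, N5-N4 and N7-N6 each rise to a double bond, while C10-N5, C10-N7, N4-C3 and N6-C3 each drop to a single bond. C8-C2 is drawn triple on one side and double on the other.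

As drawn, from left to right, this step is a Diels-Alder reaction of an azine with an alkyne.

From the structures alone, one would expect both new bonds to form through one transition state with no intermediate. The forecaster reasoned that the methylthio group would push electron density onto C2 and make it the nucleophilic end of the alkyne. The forecaster thought that the open carbon C3 would pair with C2. The forecaster expected C10-C8 to lag because the ester and the methylthio group would come into the same region and C8 would be the weaker nucleophile. The forecaster judged that one ester group would give moderate activation and that the sulfur should help considerably; it guessed a value for the barrier from these two. The transition state should be central and neither reactant-like nor product-like.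

Now to the calculation, with two conventions to fix. What follows is electronic energy at B3LYP-D3(BJ)/def2-SVP in the gas phase, with each barrier counted from the complex of the two partners, wherever nothing else is named. Bond orders are Wiberg bond orders in the IAO basis.

Does the path run in one stage or in more?

The blind forecast that the path would run in one stage holds: along the path the bonds change in one stage.

Where does the transition state lie?

31% of the stretch of the path in which the bonds change lies before the transition state. Look at C10-C8 and C3-C2 there: at 31% of the stretch of the path in which the bonds change, the electronic energy at B3LYP-D3(BJ)/def2-SVP in the gas phase is 16.5 kcal/mol above the complex of the two partners, with C10-C8 at 2.68 Å (bond order 0.13), C3-C2 at 1.97 Å (0.45).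

How far have the forming bonds come at that point?

The blind forecast that the transition state would be central does not hold: early or late is judged here by the bond orders: on average the two forming bonds have come 28% of their way at the transition state (early under 40%, late over 60%), which makes it early; the place on the way, in per cent of the stretch, is a second measure.

How high is the climb?

The calculation gives a 21.4 kcal/mol barrier above the complex of the two partners, in electronic energy at ωB97M-V/def2-TZVP//B3LYP-D3(BJ)/def2-SVP in the gas phase. The path itself has a 16.5 kcal/mol barrier above the complex of the two partners, in electronic energy at B3LYP-D3(BJ)/def2-SVP in the gas phase. The blind forecast of 17.0 kcal/mol for the barrier in electronic energy above the complex of the two partners at B3LYP-D3(BJ)/def2-SVP in the gas phase proved 0.5 kcal/mol too high, which counts as a hit.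

Do the two bonds change together or one after the other?

The blind forecast that C3-C2 would change before C10-C8 along the path holds: along the path C10-C8 lags behind C3-C2. C3-C2 is half changed at 35% of the stretch of the path in which the bonds change, and C10-C8 is half changed at 71% of that stretch.

Now look again at C10-C8 and C3-C2: at 97% of the stretch of the path in which the bonds change, the electronic energy at B3LYP-D3(BJ)/def2-SVP in the gas phase is 25.5 kcal/mol below the complex of the two partners, with C10-C8 at 1.66 Å (bond order 0.89), C3-C2 at 1.51 Å (1.00).

At 97% of that stretch the path is not yet at its end: the energy there lies 7.4 kcal/mol above the minimum at the product end of the path. The calculation finds a reaction energy that comes to -32.9 kcal/mol between the minima at the two ends of the path, in electronic energy at B3LYP-D3(BJ)/def2-SVP in the gas phase.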